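`C/[CH:8]=[C:9](C)/[C:5](N)=[CH:1]/N`

Four carbon atoms, C1, C5, C9 and C8, carry every change in this step, and at the saddle point these reacting atoms form a ring of four. The open chain is `C/[CH:8]=[C:9](C)/[C:5](N)=[CH:1]/N`. In it C1 bears an amino group and is doubly bonded to C5, which bears the other amino group. C5 is singly bonded to C9, which holds a methyl group, and C9 is doubly bonded to C8, the carbon with the other methyl group. The product is `C[CH:8]1[CH:1](N)[C:5](N)=[C:9]1C`. One bond is new: C1-C8 forms and joins the two ends of the chain. Inside the chain, C5-C1 drops to a single bond, C5-C9 rises to a double bond, and C9-C8 drops to a single bond. The whole change reads `C/[CH:8]=[C:9](C)/[C:5](N)=[CH:1]/N>>C[CH:8]1[CH:1](N)[C:5](N)=[C:9]1C`.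

What must be known before any height is quoted? Where the geometries come from, and from which point the height is counted. On both matters, the level is B3LYP-D3(BJ)/def2-SVP in the gas phase and the energies are given in electronic energy, unless something else is named; a barrier is counted from the minimum at the reactant end of the path. The saddle point and the minima on both sides were optimised there; every other level is a single point on those structures.

How firmly does the barrier of this ring closure stand once the level is changed? Which way does it move, and by how much? The sceptic asks this of each level in turn, beginning with the dispersion term left off. For that change, going from B3LYP-D3(BJ)/def2-SVP to B3LYP/def2-SVP//B3LYP-D3(BJ)/def2-SVP, in electronic energy in the gas phase, moves the barrier, counted from the minimum at the reactant end of the path, by 0.1 kcal/mol, which counts as about the same. The next question concerns another level with another basis set. Here going from B3LYP-D3(BJ)/def2-SVP to M06-2X/def2-TZVP//B3LYP-D3(BJ)/def2-SVP, in electronic energy in the gas phase, raises the barrier, counted from the minimum at the reactant end of the path, by 3.0 kcal/mol. A third level remains to be asked about. In the calculation, going from B3LYP-D3(BJ)/def2-SVP to ωB97M-V/def2-TZVP//B3LYP-D3(BJ)/def2-SVP, in electronic energy in the gas phase, raises the barrier, counted from the minimum at the reactant end of the path, by 2.0 kcal/mol.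

With the shifts known, what are the heights themselves? Taken in the same order of levels, the barrier in electronic energy above the minimum at the reactant end of the path in the gas phase, always with the saddle point and the minima on both sides as optimised at B3LYP-D3(BJ)/def2-SVP, comes to 30.8 kcal/mol at B3LYP-D3(BJ)/def2-SVP, 30.9 kcal/mol at B3LYP/def2-SVP, 33.8 kcal/mol at M06-2X/def2-TZVP and 32.8 kcal/mol at ωB97M-V/def2-TZVP.

One question is left: where does the cyclobutene lie relative to the open chain? The geometry's own level yields a 6.4 kcal/mol reaction energy in electronic energy between the minima at the two ends of the path at B3LYP-D3(BJ)/def2-SVP in the gas phase. With the dispersion term left off, the computed value is a 6.2 kcal/mol reaction energy in electronic energy between the minima at the two ends of the path at B3LYP/def2-SVP//B3LYP-D3(BJ)/def2-SVP in the gas phase. Next comes a 5.9 kcal/mol reaction energy in electronic energy between the minima at the two ends of the path at M06-2X/def2-TZVP//B3LYP-D3(BJ)/def2-SVP in the gas phase. The series closes with a 3.9 kcal/mol reaction energy in electronic energy between the minima at the two ends of the path at ωB97M-V/def2-TZVP//B3LYP-D3(BJ)/def2-SVP in the gas phase.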